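`CC(=O)O[C:5]1=[C:2](C(F)(F)F)[C@@H:7]2CC[C@H:1]1[C:3]2=[O:9]>>CC(=O)O[C:5]1=[CH:1]CC[CH:7]=[C:2]1C(F)(F)F.[C-:3]#[O+:9]`

`CCC[C:5]1=[C:2](C(F)(F)F)[C@H:7]2CC[C@@H:1]1[C:3]2=[O:9]>>CCC[C:5]1=[CH:1]CC[CH:7]=[C:2]1C(F)(F)F.[C-:3]#[O+:9]`

The two reactions shown share their class: either one, taken from left to right as drawn, is a cheletropic loss of carbon monoxide from a cyclic ketone to a diene.

The acetoxy member and the propyl member differ in one group, the one on C5: the acetoxy member has an acetoxy group, joined to C5 through its ester oxygen, and the propyl member has a propyl group, joined to C5 through a methylene carbon. The left-hand side of each reaction is one bicyclic ketone. C1 and C7 are its bridgeheads, both bonded to the carbonyl carbon C3, which carries O9; C2, bearing the trifluoromethyl group, is double-bonded to C5. The right-hand side holds two molecules: a cyclohexadiene and carbon monoxide, the latter made up of C3 and O9. Two bonds break, C7-C3 and C1-C3. C7-C2 rises to a double bond, C5-C1 rises to a double bond, and C2-C5 drops to a single bond. C3-O9, drawn double on the left-hand side, is drawn triple on the right-hand side. Every bond of the right-hand side joins atoms already bonded on the left-hand side. The varied group stands on C5 on both sides of both reactions, an atom whose bonds change. C5 is next to C1, one of the two carbons that lose their bond to C3; C7, the other, is attached to C2, the second ring neighbour of C5. On the right-hand side C5 is an inner carbon of the diene, with C1 at one end and C7 at the other.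

Reactants and products keep the structures optimised at B3LYP-D3(BJ)/def2-SVP, at whichever level their energy is computed; only the level changes; the reaction energies stay electronic and in the gas phase; reaction energies are ranked with their signs, the more negative being the lower, and not ranked at 1.0 kcal/mol or less apart; either member's reaction energy is a difference between the separate, relaxed molecules of the two sides: right-hand side less left-hand side.

At M06-2X/def2-TZVP the reaction energy of the acetoxy member is 4.8 kcal/mol and that of the propyl member 6.2 kcal/mol; the two differ by 1.4 kcal/mol, with the acetoxy member the lower.

The reaction energies at ωB97M-V/def2-TZVP are 7.3 kcal/mol (the acetoxy member) and 8.9 kcal/mol (the propyl member); the difference comes to 1.6 kcal/mol, and the lower value belongs to the acetoxy member.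

Run the propyl member's reaction forwards and the acetoxy member's backwards, on paper: the energy of that exchange is the propyl member's reaction energy less the acetoxy member's.

On going from M06-2X/def2-TZVP to ωB97M-V/def2-TZVP the reaction energy of the acetoxy member shifts by +2.5 kcal/mol, the one of the propyl member by +2.7 kcal/mol; the difference between the two changes by 0.2 kcal/mol, from +1.4 kcal/mol to +1.6 kcal/mol.

In this class, where 320 pairs of 264 reactions are counted, a reaction energy shifts by 1.8 kcal/mol in the median, a difference by 0.3 kcal/mol (sizes only); eight in ten differences change by 0.5 kcal/mol at most; of 173 pairs with a lower member at M06-2X/def2-TZVP, that member is still the lower at ωB97M-V/def2-TZVP in 154, the other one in none, and the call is too close in 19; this pair was itself counted.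

Given a further pair from this class, take the difference at ωB97M-V/def2-TZVP to be its value at M06-2X/def2-TZVP: within 0.5 kcal/mol of that value eight times out of ten; of the 173 ranked pairs the ranking survives in 154; for a single reaction energy the median shift is 1.8 kcal/mol, two times the difference's 0.3 kcal/mol or more; the 0.5 kcal/mol reflects how the differences scatter, not how accurate either level is.

The rule, applied to this pair, misses by 0.2 kcal/mol, within the 0.5 kcal/mol allowed; and the acetoxy member keeps the lower reaction energy from M06-2X/def2-TZVP to ωB97M-V/def2-TZVP.

How often such an estimate holds was counted on some computed cases of the class; for further cases it may hold less often.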